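Which bonds change when boron trichloride adds to this terminal alkyne, and what barrier does the step carry? The alkyne `CC(C)(c1ccccc1F)[C:2]#[CH:7]` ends in C7, which carries one hydrogen; its inner carbon, C2, is bonded to a carbon bearing two methyl groups and a phenyl ring, and that ring has a fluorine on the ring carbon next to the point of attachment. The second molecule, `Cl[B:9](Cl)[Cl:5]`, has B9 at its centre with three chlorine atoms, one of them Cl5. The reaction as drawn is `CC(C)(c1ccccc1F)[C:2]#[CH:7].Cl[B:9](Cl)[Cl:5]>>CC(C)(c1ccccc1F)/[C:2](=[CH:7]/[Cl:5])[B:9](Cl)Cl`. As drawn, from left to right, this step is a haloboration of an alkyne, boron and the halogen adding to one side over four centres.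

Two bonds form and one breaks. C2-B9 is the new bond from the inner alkyne carbon to boron, and C7-Cl5 is the new bond from the terminal carbon to chlorine. B9-Cl5 breaks, so Cl5 passes from B9 to C7. C2-C7, a triple bond in the alkyne, is a double bond in the product `CC(C)(c1ccccc1F)/[C:2](=[CH:7]/[Cl:5])[B:9](Cl)Cl`. At C2 the product has B9 and the carbon with the two methyl groups; at C7 it has Cl5 and the one hydrogen. B9 ends with two chlorine atoms and C2 as its three partners. All species as drawn are neutral, with no formal charge on any atom.

Every structure stays as optimised in the gas phase; a solvent model changes the energy alone; barriers are told in electronic energy, at B3LYP-D3(BJ)/def2-SVP; the zero of every barrier is the separated molecules. For this step a barrier of 13.1 kcal/mol in the gas phase stands beside one of 9.4 kcal/mol in a conductor-like polarizable continuum model of acetonitrile: the change of medium shifts the barrier by -3.7 kcal/mol. Across the 56 steps counted in this class, a median shift of -3.3 kcal/mol is found, and a span of -5.6 kcal/mol to -1.0 kcal/mol for eight of ten; this step belongs to those counted and lies within that span. Turning to a further step of this class, its barrier in the gas phase less 3.3 kcal/mol stands for the one in the conductor-like model of acetonitrile; the margin on that is 2.3 kcal/mol, the farthest that the span runs from its median; what the margin covers is the shift's spread among the counted steps, not a model's error; with 2.3 kcal/mol of margin on 3.3 kcal/mol, eight cases of ten share the sign of the shift, while its size runs from -5.6 kcal/mol to -1.0 kcal/mol. Worked through for this step, 13.1 kcal/mol less 3.3 kcal/mol equals 9.8 kcal/mol; computed in the conductor-like model of acetonitrile, the barrier is 9.4 kcal/mol, and that leaves 0.4 kcal/mol, inside the margin; with nothing taken off the gap would be 3.7 kcal/mol.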